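`FC(F)(F)O[C@H:8]1[CH2:7][C@H:4]2[CH:5]=[CH:6][C@@H:1]1[CH:3]=[CH:11]2`

A trifluoromethoxy group sits on C8 of the reactant `FC(F)(F)O[C@H:8]1[CH2:7][C@H:4]2[CH:5]=[CH:6][C@@H:1]1[CH:3]=[CH:11]2`, joined to that carbon through its oxygen, and C8 also carries one hydrogen. Its neighbour C7 is a methylene carbon with no substituent. The reaction as drawn is `FC(F)(F)O[C@H:8]1[CH2:7][C@H:4]2[CH:5]=[CH:6][C@@H:1]1[CH:3]=[CH:11]2>>FC(F)(F)O[CH:8]=[CH2:7].[cH:4]1[cH:5][cH:6][cH:1][cH:3][cH:11]1`. As drawn, from left to right, this step is a retro-Diels-Alder loss of an alkene from a bicyclooctadiene to an arene. The skeleton of the reactant has two bridgehead carbons, C1 and C4, each bearing one hydrogen. Three bridges link them: C8 and C7, C6 and C5, C3 and C11. C8 is bonded to C1, and C7 is bonded to C4. C5-C6 and C3-C11 are the two double bonds drawn in the reactant. Two molecules stand on the product side. One, `[CH2:7]=[CH:8]OC(F)(F)F`, is an alkene that has the trifluoromethoxy group on C8 and a methylene end at C7. The other, `[cH:4]1[cH:5][cH:6][cH:1][cH:3][cH:11]1`, is benzene, its ring made up of C1, C6, C5, C4, C11 and C3. C4-C7 and C1-C8 are gone on the product side. No pair of atoms unbonded in the reactant is bonded in the products. C8-C7 rises to a double bond. The six ring bonds of benzene stand where the reactant has four single bonds and two double bonds among these carbons. Both levels are run on one set of geometries, from B3LYP-D3(BJ)/def2-SVP; reaction energies are differences between the separate, relaxed molecules of the two sides; the comparison is of electronic energies in the gas phase. At B3LYP-D3(BJ)/def2-SVP this step's reaction energy is -3.2 kcal/mol; at B3LYP-D3(BJ)/def2-TZVP it is -9.7 kcal/mol; the shift is -6.5 kcal/mol. Over 149 counted steps of this class, the shift has a median of -6.1 kcal/mol, eight of ten from -6.6 kcal/mol to -5.8 kcal/mol; among those counted, this step lies inside that span. As to a further step of the class, take 6.1 kcal/mol off its reaction energy at B3LYP-D3(BJ)/def2-SVP to estimate the one at B3LYP-D3(BJ)/def2-TZVP, give or take 0.5 kcal/mol, that span's farthest reach from its median; such a margin covers the move from one level to the other and says nothing of the error left at the second. Applied to this step, the rule turns -3.2 kcal/mol into -9.3 kcal/mol (less 6.1 kcal/mol); at B3LYP-D3(BJ)/def2-TZVP the calculation gives -9.7 kcal/mol, a gap of 0.4 kcal/mol, inside the margin. On the same geometries the more reliable ωB97M-V/def2-TZVP gives this step a reaction energy of +1.1 kcal/mol.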